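Start with what the forecaster could see, and what it could not. It had the structures, the bonds that change, the level, the medium and the question. It had no number of the calculation. You sit in the same seat for the next few lines. Look at what it looked at: `[N-:7]=[N+:2]=[O:8].CCOC(=O)/[CH:9]=[CH:3]/C>>CCOC(=O)[C@H:9]1[O:8][N:2]=[N:7][C@@H:3]1C`. The step drawn here, read from left to right, is a 1,3-dipolar cycloaddition of nitrous oxide to an alkene. Partner A is `[N-:7]=[N+:2]=[O:8]`, which bears N2, N7 and O8, and partner B is `C/[CH:3]=[CH:9]/C(=O)OCC`, which bears C3 and C9.

What can you read off the drawing? In partner A, N2 stands in the middle, with N7 at one end and O8 at the other. In partner B, the ester group stands on C9 and the methyl group on C3. Two bonds form, O8-C9 and N7-C3, and the product is a five-membered ring of O8, N2, N7, C3 and C9. C9-C3 drops to a single bond, and O8-N2 drops to a single bond as well.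

What would somebody make of this with no computer at hand? The forecaster reasoned that nitrous oxide would be a poor dipole, reluctant to give up its linear shape. The forecaster argued that both partners would have to distort before bonding paid off. From these two points it inferred a figure for the barrier above the complex of the two partners.

And the lengths of the new bonds? The forecaster thought that the ester group would pull electron density away from the double bond. That should suit the terminal nitrogen at C3, the carbon remote from the ester group, it reasoned, though it was probably mistaken to take this nitrogen for the nucleophilic end, which in the usual picture of nitrous oxide is the oxygen. On the forecaster's premise, the oxygen end should be the less willing partner, so O8-C9 should stand at a longer distance than N7-C3 at the transition state. It guessed a length for each.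

And the place of the transition state on the path? The forecaster concluded that the bending of the dipole would put it at a central position.

Now open the calculation. The path runs in one stage. Before any energy, you need the convention: what follows is electronic energy at ωB97M-V/def2-TZVP on geometries from B3LYP-D3(BJ)/def2-SVP in the gas phase wherever nothing else is named, with each barrier counted from the complex of the two partners.

How high is the climb from the complex? Keeping the structures of the saddle point and of the minima on both sides as B3LYP-D3(BJ)/def2-SVP gave them, the barrier in electronic energy above the complex of the two partners in the gas phase is 30.1 kcal/mol at B3LYP-D3(BJ)/def2-SVP, 29.5 kcal/mol at B3LYP/6-31G(d), 33.9 kcal/mol at M06-2X/6-311+G(d,p), 36.4 kcal/mol at M06-2X/def2-TZVP and 33.7 kcal/mol at ωB97M-V/def2-TZVP. The blind forecast of 27.0 kcal/mol for the barrier in electronic energy above the complex of the two partners at ωB97M-V/def2-TZVP//B3LYP-D3(BJ)/def2-SVP in the gas phase was 6.7 kcal/mol too low. For the step as a whole, the calculation has a -4.0 kcal/mol reaction energy in electronic energy between the minima at the two ends of the path at ωB97M-V/def2-TZVP//B3LYP-D3(BJ)/def2-SVP in the gas phase.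

Turn now to the two partners at the top of the climb. The electronic distortion energy of partner B at B3LYP-D3(BJ)/def2-SVP in the gas phase, 10.2 kcal/mol, is smaller than that of partner A, 36.0 kcal/mol. Set beside those costs is an electronic interaction energy of -21.5 kcal/mol between the two distorted partners at the transition state at B3LYP-D3(BJ)/def2-SVP in the gas phase.

What of the new bonds? For the oxygen end, the path gives O8-C9 at 1.44 Å at the product end of the path and O8-C9 at 2.10 Å at the transition state. The forecast of 2.40 Å for O8-C9 was 0.30 Å too long. The nitrogen end comes with N7-C3 at 1.48 Å at the product end of the path and N7-C3 at 1.92 Å at the transition state. The forecast of 2.05 Å for N7-C3 was 0.13 Å too long, which counts as a hit.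

You need one more convention for the next numbers: by bond order is meant the Wiberg bond order in the IAO basis, by charge the IAO charge, at B3LYP-D3(BJ)/def2-SVP. How far have the new bonds come at the transition state? The bond order of O8-C9 at the transition state, 0.33, is smaller than that of N7-C3, 0.48. O8-C9 has covered 35% of the way to its product bond order at the transition state, and N7-C3 has covered 50% of the way to its product bond order. The two forming bonds have made 43% of their change in bond order on average. Among the bonds already present in the partners, the calculation has a bond order of 1.40 for O8-N2, a bond order of 1.40 for C9-C3 and a bond order of 2.06 for N7-N2.

Where on the path does the transition state stand? The blind forecast that the transition state would be central holds: the saddle point is central.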